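As drawn, `C[c:10]1[n:7][cH:9][cH:11][n:6][n:2]1.CC(C)O[CH:5]=[CH2:3]>>CC(C)O[C@@H:5]1[C@@:10]2(C)[N:7]=[CH:9][C@H:11]([N:6]=[N:2]2)[CH2:3]1` carries a methyl group on C10 of the azine and an isopropoxy group, bound through its oxygen, on C5 of the alkene. The step drawn here, read from left to right, is a Diels-Alder reaction of an azine with an alkene. The azine is a six-membered ring with three nitrogens, N2, N6 and N7, in which C10 stands between N2 and N7 and C11 stands between N6 and C9. C9 and C11 each bear one hydrogen. In the alkene, C5 also bears one hydrogen, and C3 is a methylene end. The product is one bicyclic molecule: C10 and C11 are its bridgeheads, linked by three two-atom bridges, namely N2 with N6, N7 with C9, and C5 with C3. On the product side, C10-C5 and C11-C3 are new bonds, and no bond is drawn as broken. C5-C3 drops to a single bond. N2-N6 and N7-C9 are the product's double bonds within the bridges, while C10-N2, C10-N7, N6-C11 and C9-C11 are single bonds. The bridgehead C10 bears the methyl group, and the bridgehead C11 bears one hydrogen. The geometries come from B3LYP-D3(BJ)/def2-SVP and stay the same at both levels; the comparison is of electronic energies in the gas phase; each reaction energy is taken between the separate, relaxed molecules of the two sides. From B3LYP-D3(BJ)/def2-SVP to ωB97M-V/def2-TZVP this step's reaction energy goes from -9.9 kcal/mol to -14.3 kcal/mol, a shift of -4.4 kcal/mol. For this class (586 counted steps), the same change of level shifts the reaction energy by -3.8 kcal/mol in the median, by -5.1 kcal/mol to -2.7 kcal/mol in eight of ten; among those counted, this step lies inside that span. With a further step of this class in hand, take 3.8 kcal/mol off its reaction energy at B3LYP-D3(BJ)/def2-SVP to estimate the one at ωB97M-V/def2-TZVP, with a margin of 1.3 kcal/mol (how far that span reaches from its median); that margin is on the change of level alone. On this step: -9.9 kcal/mol less 3.8 kcal/mol gives -13.7 kcal/mol; at ωB97M-V/def2-TZVP the calculation gives -14.3 kcal/mol; the difference, 0.6 kcal/mol, is inside the margin.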